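`CC[CH:4]=[N+:1]=[N-:9].CC(C)[C:3]#[CH:7]>>CC[C@H:4]1[N:1]=[N:9][C:3](C(C)C)=[CH:7]1`

`CC[CH:4]=[N+:1]=[N-:9].C[C:3]#[CH:7]>>CC[C@H:4]1[N:1]=[N:9][C:3](C)=[CH:7]1`

The two reactions shown share their class: either one, taken from left to right as drawn, is a 1,3-dipolar cycloaddition of a diazo compound to an alkyne.

Both reactions start from the same diazo compound, in which C4 carries an ethyl group and a hydrogen and is joined to N1, which in turn is joined to N9, with a formal positive charge on N1 and a formal negative charge on N9. Its partner on the left-hand side is a terminal alkyne, with C3 triply bonded to C7 and a hydrogen on C7. The right-hand side of each reaction is a single uncharged molecule, a five-membered ring of C4, N1, N9, C3 and C7. That ring has two bonds that the left-hand side lacks, C4-C7 and N9-C3. No link between two atoms is gone, but C4-N1 drops to a single bond, and C7-C3, triple on the left, is a double bond on the right. The formal charges on N1 and N9 are gone too. The one group changed is the substituent on C3: an isopropyl group in the isopropyl member, a methyl group in the methyl member. On each side it stands directly on C3, an atom whose bonds change: on the left an alkyne carbon, on the right a ring carbon bonded to N9 and doubly bonded to C7.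

Two reaction energies within 1.0 kcal/mol of each other are too close to call; otherwise the more negative one is named as the lower; the four numbers rest on the structures optimised at B3LYP-D3(BJ)/def2-SVP; the four reaction energies are electronic energies, computed for the gas phase; a reaction energy is, for both members, the difference between the separate, relaxed molecules of the two sides, left-hand side subtracted from right-hand side.

At B3LYP-D3(BJ)/def2-SVP the reaction energy of the isopropyl member is -57.7 kcal/mol and that of the methyl member -56.3 kcal/mol, so that the isopropyl member lies 1.4 kcal/mol lower.

Taken at B3LYP-D3(BJ)/def2-TZVP, the reaction energy is -52.0 kcal/mol in the isopropyl member's case and -51.3 kcal/mol in the methyl member's: too close to call, the difference being 0.7 kcal/mol.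

Subtracting the isopropyl member's reaction energy from the methyl member's gives the energy of a formal exchange: the methyl member's reaction forwards, the isopropyl member's backwards.

From B3LYP-D3(BJ)/def2-SVP to B3LYP-D3(BJ)/def2-TZVP, +5.7 kcal/mol is the shift of the isopropyl member's reaction energy and +5.0 kcal/mol that of the methyl member's; with its sign, the difference is +1.4 kcal/mol before and +0.7 kcal/mol after the change, 0.7 kcal/mol apart.

Within the class (566 counted pairs from 491 reactions), the median sizes are 5.3 kcal/mol for the shift of a reaction energy and 0.6 kcal/mol for the change of a difference; in eight pairs out of ten the change stays at 1.2 kcal/mol or less; of 448 pairs with a lower member at B3LYP-D3(BJ)/def2-SVP, that member is still the lower at B3LYP-D3(BJ)/def2-TZVP in 390, the other one in 3, and the call is too close in 55; this pair is one of the pairs counted for the class.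

On a further pair from this class, the difference at B3LYP-D3(BJ)/def2-SVP is kept as the estimate at B3LYP-D3(BJ)/def2-TZVP, with 1.2 kcal/mol either way covering eight cases out of ten; of the 448 ranked pairs the ranking survives in 390; one reaction energy alone shifts by 5.3 kcal/mol in the median, at least double the 0.6 kcal/mol of a difference; what is measured is the change of level, not the error of either level.

This pair: a change of 0.7 kcal/mol in the difference, within the 1.2 kcal/mol that covers eight pairs in ten; the isopropyl member lies lower at B3LYP-D3(BJ)/def2-SVP, while at B3LYP-D3(BJ)/def2-TZVP no lower member can be named.

How often such an estimate holds was counted on some computed cases of the class; for further cases it may hold less often.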